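`O=C([C@H](C(C)(C)C)NC([C@@H]([N:5](CCC[CH2:8][Br:1])C)C)=O)N1[C@H](c2scc(n2)-c2c3ccccc3ncc2)CCC1`

N5-C8 forms and C8-Br1 breaks in this step: `O=C([C@H](C(C)(C)C)NC([C@@H]([N:5](CCC[CH2:8][Br:1])C)C)=O)N1[C@H](c2scc(n2)-c2c3ccccc3ncc2)CCC1>>c1(nc(cs1)-c1c2c(cccc2)ncc1)[C@@H]1CCCN1C(=O)[C@@H](NC([C@@H]([N+:5]1(CCC[CH2:8]1)C)C)=O)C(C)(C)C.[Br-:1]`. What happens here is a displacement of bromide by an amine of the same chain, which closes a ring. Now the atoms themselves. N5 carries three carbons: a methyl group, the chain, and a carbon bearing a methyl group and an amide carbonyl. C8 is the methylene end of that chain and carries Br1. Three methylene groups link N5 to C8. The reactant has no formal charge on N5. In the product N5 bears four carbons and a formal positive charge, and Br1 stands apart as bromide. The new ring in the product has five atoms.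

I need reference lengths. The reactant has C8-Br1 of length 1.95 Å at the start of the path. The product has N5-C8 measuring 1.53 Å at the path's product end. How long are the two bonds at the saddle point? The optimised structure has 2.05 Å for N5-C8 and 2.48 Å for C8-Br1 in the transition structure. I want a second measure. How much bonding does each of the two carry there? Here, GFN2-xTB gave the Wiberg bond orders. The saddle point shows N5-C8 with a bond order of 0.32 in the transition structure and C8-Br1 with a bond order of 0.56. That settles the geometry.

Next question: what is the barrier? The source of both geometries and energies is a neural network potential named OrbMol v2. I turn to energy: counting starts at the starting minimum, with gas-phase electronic energy, save where noted. The computation finds a barrier of 26.5 kcal/mol. Where does the step finish? Computed, it comes out with a reaction energy of -0.2 kcal/mol, from start to end of the path, with the products together as an ion pair. One initial conformer lies behind the barrier. The potential aims to copy ωB97M-V with def2-TZVPD.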